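I read the drawing: `CS(=O)(=O)[N:6]=[N+:2]=[N-:7].C1C[CH:1]=[CH:5]O1>>CS(=O)(=O)[N:6]1[N:2]=[N:7][C@H:5]2OCC[C@@H:1]12`. N6 is one end of the azide, and it carries the methanesulfonyl group. N7 is the other end, a terminal nitrogen with no substituent. N2 sits between them. C1 and C5 are the two alkene carbons, and both belong to a five-membered ring. C5 bears the ring oxygen. C1 bears a ring methylene.

Now the bonds. N6 ends up on C1 and N7 ends up on C5, so two bonds form: N6-C1 and N7-C5. C1-C5 drops to a single bond. N6-N2 drops to a single bond as well. The product holds a new five-membered ring, and it shares C1 and C5 with the old one.

The step drawn here, read from left to right, is a 1,3-dipolar cycloaddition of an azide to an alkene.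

I fix my attention on the saddle point of this step. There the reacting atoms form a ring of five atoms: N6, N2, N7, C5 and C1. That saddle point and the minima on both sides were optimised at B3LYP-D3(BJ)/def2-SVP. I keep those geometries. Every other level is a single point on them.

What is open? How high is the barrier? How far does that number differ from level to level? Which way does each shift go? I need the convention in place before I answer. Unless something else is named, an energy here is an electronic energy at B3LYP-D3(BJ)/def2-SVP in the gas phase and a barrier is counted from the separated molecules.

I take the shifts one at a time. In electronic energy in the gas phase, the change from B3LYP-D3(BJ)/def2-SVP to ωB97M-V/def2-TZVP//B3LYP-D3(BJ)/def2-SVP raises the barrier, counted from the separated molecules, by 8.8 kcal/mol. Now the other single-point level. In electronic energy in the gas phase, the change from B3LYP-D3(BJ)/def2-SVP to ωB97X-D/def2-SVP//B3LYP-D3(BJ)/def2-SVP raises the barrier, counted from the separated molecules, by 5.7 kcal/mol.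

With both shifts written down, I turn to the barriers themselves. On the geometries optimised at B3LYP-D3(BJ)/def2-SVP, the saddle point's and those of the minima on both sides, the barrier in electronic energy above the separated molecules in the gas phase comes to 10.2 kcal/mol at B3LYP-D3(BJ)/def2-SVP, 19.0 kcal/mol at ωB97M-V/def2-TZVP and 15.9 kcal/mol at ωB97X-D/def2-SVP.

One quantity remains open. What does the whole step come to, from the two reactants to the product? The calculation gives a reaction energy that comes to -31.7 kcal/mol in electronic energy between the separate, relaxed molecules of the two sides at B3LYP-D3(BJ)/def2-SVP in the gas phase. Next I write down a reaction energy that comes to -33.0 kcal/mol in electronic energy between the separate, relaxed molecules of the two sides at ωB97M-V/def2-TZVP//B3LYP-D3(BJ)/def2-SVP in the gas phase. Then comes a reaction energy that comes to -37.5 kcal/mol in electronic energy between the separate, relaxed molecules of the two sides at ωB97X-D/def2-SVP//B3LYP-D3(BJ)/def2-SVP in the gas phase.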